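Let us put the step on the board: `O/[CH:3]=[CH:9]/[CH3:5].C[C:7](C)=[NH:1]>>C[C:7](C)([NH2:1])[CH:3](O)[CH:9]=[CH2:5]`.

We read the left side. C3 carries the hydroxyl group and is double-bonded to C9. C9 is joined to C5, the methyl carbon that carries H5. In the other molecule, C7 carries two methyl groups and is double-bonded to N1, and N1 has one hydrogen of its own. On the right, C7 and C3 are joined, with the amino group on C7, the hydroxyl group still on C3, and a vinyl group on C3 ending in C5.

Two bonds form: C7-C3 and N1-H5. One breaks: C5-H5. Of the rest, C3-C9 drops to a single bond, C5-C9 rises to a double bond and C7-N1 drops to a single bond. At the saddle point the reacting atoms form a ring of six atoms: C3, C9, C5, H5, N1 and C7.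

The saddle point and the minima on both sides are optimised at B3LYP-D3(BJ)/def2-SVP. Every other level here is a single point on those geometries. How high is this barrier at the level of the geometries? What do M06-2X/def2-TZVP and ωB97M-V/def2-TZVP give for it?

We fix the convention: what follows is electronic energy at B3LYP-D3(BJ)/def2-SVP in the gas phase wherever nothing else is named, with each barrier counted from the separated molecules. We start from the geometry's own level, where the calculation finds a barrier of 25.6 kcal/mol in electronic energy above the separated molecules at B3LYP-D3(BJ)/def2-SVP in the gas phase. Next on the board comes a barrier of 33.7 kcal/mol in electronic energy above the separated molecules at M06-2X/def2-TZVP//B3LYP-D3(BJ)/def2-SVP in the gas phase. The second single point brings a barrier of 35.9 kcal/mol in electronic energy above the separated molecules at ωB97M-V/def2-TZVP//B3LYP-D3(BJ)/def2-SVP in the gas phase.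

How far does each single point stand from the geometry's own level? For the first of the two, going from B3LYP-D3(BJ)/def2-SVP to M06-2X/def2-TZVP//B3LYP-D3(BJ)/def2-SVP, in electronic energy in the gas phase, raises the barrier, counted from the separated molecules, by 8.1 kcal/mol. For the second, going from B3LYP-D3(BJ)/def2-SVP to ωB97M-V/def2-TZVP//B3LYP-D3(BJ)/def2-SVP, in electronic energy in the gas phase, raises the barrier, counted from the separated molecules, by 10.4 kcal/mol.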